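Which bonds are made and broken in `Nc1n[c:4](CC(=O)N[C@@H]2C(=O)N3C(C(=O)O)=C(Cl)CS[C@@H]23)[cH:6]s1.[CH3:5]>>NC1=N[C:4](CC(=O)N[C@@H]2C(=O)N3C(C(=O)O)=C(Cl)CS[C@@H]23)[C@@H:6]([CH3:5])S1`?

One bond forms, C6-C5, joining the carbon of the methyl radical to a ring carbon of the substrate, and no bond breaks. The ring bond C4-C6 becomes a single bond.

What happens here is an addition of a small carbon radical to a ring carbon of a five-membered aromatic ring.

Which groups stand on the reacting atoms? C6 carries one hydrogen and the ring sulfur. C4 carries the ring nitrogen and a methylene group. Beyond that methylene lie an amide and the fused bicyclic part of the substrate, with its chlorine and its carboxylic acid. In the product, C6 holds hydrogen, sulfur, C4 and the new methyl group, and the unpaired electron is drawn on C4.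

How far apart are C6 and C5 at the transition state, and how much has the ring bond changed there? The calculation places C6-C5 at 2.27 Å at the saddle, beside C6-C5 measuring 1.53 Å at the product end of the path. For the ring bond, the three structures show a C4-C6 separation of 1.35 Å in the path's first minimum, C4-C6 at 1.38 Å at the saddle point and C4-C6 at 1.51 Å in the path's last minimum.

How high is the barrier to this arrangement, and where does the step come out?

Behind both energies and geometries stands a neural network potential named OrbMol v2. Here gas-phase electronic energy is meant, measured from the separate molecules.

The addition of the methyl radical has a barrier that comes to 5.6 kcal/mol. The step closes with a reaction energy of -29.0 kcal/mol between the isolated, relaxed molecules of the two sides. The path began from one starting conformer. The potential was fitted to ωB97M-V with def2-TZVPD. To match DFT on similar steps, the energy of the separated reactants was raised by four tenths of a kcal/mol.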